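Question: for the methyl transfer `CC[S-:7].CC[S@+:9](C)[CH3:2]>>CC[S:7][CH3:2].CC[S:9]C`, follow the two changing bonds along the computed path and give the place and the height of the transition state.

Start with what the drawn structures show. The first reactant, `CC[S-:7]`, is an ethyl chain that ends in the sulfur S7, and S7 carries a formal negative charge and one carbon neighbour. The second reactant, `CC[S@+:9](C)[CH3:2]`, has the sulfur S9 at its centre with a formal positive charge. S9 holds three carbon groups: one ethyl group and two methyl groups. One of these methyl groups is the labelled carbon C2, which has three hydrogen atoms and S9 as its only heavy neighbour. In the products C2 is attached to S7. The bond S7-C2 forms. The bond C2-S9 breaks. Both products are neutral, and both are written as the same molecule, `CCSC`: in one of them the methyl carbon is C2 on S7, in the other S9 keeps its ethyl group and its remaining methyl group. No other bond is touched, and the two formal charges of the reactants cancel.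

Three things are open. Where do S7, C2 and S9 stand at the reactant end of the path? Where on the path is the transition state, and what are the two bonds like there? How high is the barrier?

Two conventions come before any number. On energies: unless something else is named, an energy here is an electronic energy at B3LYP-D3(BJ)/ma-def2-SVP (with p functions on hydrogen) in a conductor-like polarizable continuum model of acetonitrile, and a barrier is counted from the complex of the two partners; the geometries were optimised in that medium too. On bonding: the bond orders are of Wiberg's kind, in the IAO basis.

Now the reactant end, where the things to look at are the distance from S7 to the methyl carbon and the state of the bond that C2 has to S9. 2% into the stretch of the path in which the bonds change, the electronic energy at B3LYP-D3(BJ)/ma-def2-SVP (with p functions on hydrogen) in a conductor-like polarizable continuum model of acetonitrile stands at 7.3 kcal/mol above the complex of the two partners; S7-C2 is 2.95 Å long (bond order 0.07), C2-S9 is 1.85 Å long (0.93).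

What is the overall form of the path between here and the products? In the calculation, the path runs in one stage.

The next thing to find is the top of the profile. As for its place, the transition state lies at 40% of the stretch of the path in which the bonds change. At that point the same two distances and bond orders are the quantities to read, with C2 held between the two sulfur atoms. 40% into the stretch of the path in which the bonds change, the electronic energy at B3LYP-D3(BJ)/ma-def2-SVP (with p functions on hydrogen) in a conductor-like polarizable continuum model of acetonitrile stands at 15.4 kcal/mol above the complex of the two partners; S7-C2 is 2.57 Å long (bond order 0.40), C2-S9 is 2.23 Å long (0.54). As for its character, judged by how far the bond changes have come, the transition state is central.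

How do the two bond changes lie on the path? For the new bond, S7-C2 reaches half of its change at 48% of the stretch of the path in which the bonds change; for the old one, C2-S9 reaches half of its change at 43% of that stretch.

What remains is the height. The path's own profile yields a barrier of 15.4 kcal/mol in electronic energy above the complex of the two partners at B3LYP-D3(BJ)/ma-def2-SVP (with p functions on hydrogen) in a conductor-like polarizable continuum model of acetonitrile. A single-point energy on the same geometries yields a barrier of 21.2 kcal/mol in electronic energy above the complex of the two partners at ωB97M-V/def2-TZVP//B3LYP-D3(BJ)/ma-def2-SVP (with p functions on hydrogen) in a conductor-like polarizable continuum model of acetonitrile.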